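How does this ring part with its two hydrogens, and how high is the climb: `C[C:3]1=[C:2](c2cccc(C#N)c2)[CH2:4]S[CH2:5]1>>C[c:3]1[c:2](-c2cccc(C#N)c2)[cH:4]s[cH:5]1.[H][H]`?

Let us begin with what the drawing shows. C4 and C5 are the two saturated ring carbons, and each of them stands next to the sulfur atom. C4 carries H4 and C5 carries H5. The other neighbours of these two carbons are C2 and C3, which are joined by the ring's double bond. C3 bears a methyl group. C2 bears the cyanophenyl group.

As drawn, from left to right, this step is a loss of dihydrogen from a five-membered ring (a 1,4-elimination across the ring).

Reading the two sides against each other, H4-H5 forms, while H4-C4 and C5-H5 break. C4-C2 and C3-C5 gain double-bond character, while C2-C3 loses some.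

Before any numbers, here is what one could reason from the structures alone. The forecaster pictured a cyclic shift of electrons in which C2-C3 would act as a relay. The forecaster concluded that the whole motion would happen in one stage. The forecaster argued that H4 and H5 would have to come into bonding contact while H4-C4 and C5-H5 were both stretched, and it guessed a figure for the barrier from that. It expected H4-C4 to change before H4-H5, since H4-C4 should be more than half broken before H4-H5 had tightened to its final length. It reasoned that the stretching of strong bonds should place the transition state near the middle of the path.

Now to the calculation. The setting, unless another is named: electronic energy, B3LYP-D3(BJ)/def2-SVP, the gas phase, with a barrier measured from the minimum at the reactant end of the path. The bond orders are of Wiberg's kind, in the IAO basis and the charges are IAO charges.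

Watch the three bonds H4-H5, H4-C4 and C5-H5: at 7% of the stretch of the path in which the bonds change, the electronic energy at B3LYP-D3(BJ)/def2-SVP in the gas phase is 34.4 kcal/mol above the minimum at the reactant end of the path, with H4-H5 at 1.51 Å (bond order 0.06), H4-C4 at 1.23 Å (0.85), C5-H5 at 1.24 Å (0.84).

Where does the transition state lie? The transition state comes at 36% of the stretch of the path in which the bonds change. The blind forecast that the transition state would be central holds: the three forming and breaking bonds have made 50% of their change in bond order at the transition state, on average: by that measure (under 40% early, over 60% late) it is central; where it lies on the way, in per cent of the stretch, is another measure.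

How high is that saddle point? The climb comes out as a barrier of 62.7 kcal/mol above the minimum at the reactant end of the path, in electronic energy at ωB97M-V/def2-TZVP//B3LYP-D3(BJ)/def2-SVP in the gas phase. The path itself has a barrier of 59.3 kcal/mol above the minimum at the reactant end of the path, in electronic energy at B3LYP-D3(BJ)/def2-SVP in the gas phase. The blind forecast of 46.0 kcal/mol for the barrier in electronic energy above the minimum at the reactant end of the path at B3LYP-D3(BJ)/def2-SVP in the gas phase turned out 13.3 kcal/mol too low.

And do the bonds that lose their hydrogens change together or one after the other? Along the path C5-H5 and H4-C4 change together. For the pair H4-C4 and H4-H5, the blind forecast that H4-C4 would change before H4-H5 along the path stays open: the calculation does not settle it. The forecast that the path would run in one stage holds: the path runs in one stage.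

Return now to H4-H5, H4-C4 and C5-H5: at 76% of the stretch of the path in which the bonds change, the electronic energy at B3LYP-D3(BJ)/def2-SVP in the gas phase is 44.1 kcal/mol above the minimum at the reactant end of the path, with H4-H5 at 0.78 Å (bond order 0.87), H4-C4 at 1.94 Å (0.09), C5-H5 at 1.95 Å (0.09). At 76% of that stretch the path is not yet at its end: the energy there lies 29.5 kcal/mol above the minimum at the product end of the path. The step has a 14.6 kcal/mol reaction energy between the minima at the two ends of the path, in electronic energy at B3LYP-D3(BJ)/def2-SVP in the gas phase.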